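I read the drawing before anything else. The pentafluorophenyl member runs as `[CH2:6]=[CH2:2].Fc1c(F)c(F)c([C:10](=[O:3])[O:1][OH:4])c(F)c1F>>[CH2:6]1[CH2:2][O:4]1.Fc1c(F)c(F)c([C:10]([OH:3])=[O:1])c(F)c1F`. The 4-chlorophenyl member runs as `[CH2:6]=[CH2:2].Clc1ccc([C:10](=[O:3])[O:1][OH:4])cc1>>[CH2:6]1[CH2:2][O:4]1.Clc1ccc([C:10]([OH:3])=[O:1])cc1`. The aryl ring on C10 is the one change. C10 carries O1 and O3, and both are reacting atoms. O4 stands one atom beyond O1. I list the bonds. C6-O4 and C2-O4 form. H4-O3 forms too. O4-O1 and O4-H4 break.

The forecaster reasoned that ring groups pulling electron density from C10 would make the peroxyacid a stronger electrophile. The forecaster judged that one para chlorine would pull only modestly. The forecaster expected five fluorines to pull far harder. The forecaster expected the pentafluorophenyl peroxyacid to have the clearly lower barrier. The forecaster reasoned that the effect should be moderate, since it would pass through the carbonyl and the oxygen-oxygen bond.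

I turn to the barriers. What follows is electronic energy at ωB97M-V/def2-TZVP on geometries from B3LYP-D3(BJ)/def2-SVP in the gas phase, with each barrier counted from the separated molecules, wherever nothing else is named. The barrier in electronic energy above the separated molecules at ωB97M-V/def2-TZVP//B3LYP-D3(BJ)/def2-SVP in the gas phase of the pentafluorophenyl member lies 2.1 kcal/mol below that of the 4-chlorophenyl member. The blind forecast that the pentafluorophenyl member would have the lower barrier holds: the barrier in electronic energy above the separated molecules at ωB97M-V/def2-TZVP//B3LYP-D3(BJ)/def2-SVP in the gas phase for the 4-chlorophenyl member, 24.6 kcal/mol, is higher than that for the pentafluorophenyl member, 22.5 kcal/mol. Now the size of the gap. The blind forecast of 2.5 kcal/mol for the gap by which the pentafluorophenyl member would lie below the other, both barriers taken in electronic energy above the separated molecules at ωB97M-V/def2-TZVP//B3LYP-D3(BJ)/def2-SVP in the gas phase, came out 0.4 kcal/mol too large, which counts as a hit.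

I commit to looking inside each transition state. By bond order is meant the Wiberg bond order in the IAO basis, by charge the IAO charge, at B3LYP-D3(BJ)/def2-SVP. The transition state is early in both members.

O1 sits on C10. I take O4-O1 now. At the transition state of the pentafluorophenyl member, O4-H4 is less advanced than O4-O1. O4-O1 is further along than O4-H4 at the transition state of the 4-chlorophenyl member. I set it against the bond that O3 is making. O4-O1 is further along than H4-O3 at the transition state of the pentafluorophenyl member. O4-O1 is further along than H4-O3 at the transition state of the 4-chlorophenyl member.

Then the two bonds to the alkene carbons. At the transition state of the pentafluorophenyl member, C2-O4 and C6-O4 are about equally far along. C6-O4 and C2-O4 are about equally far along at the transition state of the 4-chlorophenyl member. I check one of them against H4-O3. At the transition state of the pentafluorophenyl member, C6-O4 is further along than H4-O3. At the transition state of the 4-chlorophenyl member, H4-O3 is less advanced than C6-O4.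

Now the two oxygens on C10. At O1 I find a charge of -0.33 e on O1 at the transition state of the pentafluorophenyl member, beside a charge of -0.35 e on O1 at the transition state of the 4-chlorophenyl member. At O3, the charge on O3 at the transition state of the 4-chlorophenyl member, -0.51 e, is more negative than that at the transition state of the pentafluorophenyl member, -0.48 e.

I run through the rest of the comparison. The two members are about the same in the mean share of their change in bond order that the several forming and breaking bonds have made, the charge on C6, the charge on C2, the charge on O4, the charge on H4 and the synchronicity, all at the transition state.

Where does the step end? The reaction energy in electronic energy between the separate, relaxed molecules of the two sides at ωB97M-V/def2-TZVP//B3LYP-D3(BJ)/def2-SVP in the gas phase for the 4-chlorophenyl member, -48.8 kcal/mol, and that for the pentafluorophenyl member, -49.3 kcal/mol, are about the same.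

One pair of barriers remains. The barrier in electronic energy above the separated molecules at B3LYP-D3(BJ)/def2-SVP in the gas phase for the 4-chlorophenyl member, 14.7 kcal/mol, is higher than that for the pentafluorophenyl member, 12.9 kcal/mol.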